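`C[C:3](C)([O:8]O[CH:5]=[O:7])[CH3:6]`

Look at the ring of atoms in which the bonds change: C3, C6, H6, O7, C5 and O8. At the saddle point these six reacting atoms form a ring. You can trace it in the reactant `C[C:3](C)([O:8]O[CH:5]=[O:7])[CH3:6]`. C3 is the central carbon of the tert-butyl group. It carries the methyl carbon C6, and C6 carries H6. C3 is also bonded to the peroxide oxygen O8. The other peroxide oxygen leads on to the formyl carbon C5, and C5 is double-bonded to O7.

What has to happen? Read the products. In `C[C:3](C)=[CH2:6]` the C3-O8 bond breaks and the C6-H6 bond breaks, and C3-C6 rises to a double bond. That is the alkene. In `O1[O:8][CH:5]1[OH:7]` H6 has arrived on the former carbonyl oxygen: the O7-H6 bond forms, and C5-O7 drops to a single bond. And O8? The C5-O8 bond forms, so a three-membered ring of C5 and the two peroxide oxygens closes, with a hydroxyl group on C5. Four bonds are made or broken as drawn, and two change their order.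

Now you need energies, and with them a convention: barriers are counted from the minimum at the reactant end of the path; unless something else is named they are given in electronic energy, in the gas phase, at B3LYP-D3(BJ)/def2-SVP. The saddle point and the minima on both sides were optimised at B3LYP-D3(BJ)/def2-SVP, and every other level is a single point on those structures. How high is the barrier at each of the named levels? How far does the number move when the level changes?

Start with the barriers. From the calculation, keeping the structures of the saddle point and of the minima on both sides as B3LYP-D3(BJ)/def2-SVP gave them, the barrier in electronic energy above the minimum at the reactant end of the path in the gas phase is 66.8 kcal/mol at B3LYP-D3(BJ)/def2-SVP, 67.3 kcal/mol at B3LYP/def2-SVP, 71.2 kcal/mol at M06-2X/def2-TZVP and 69.4 kcal/mol at ωB97M-V/def2-TZVP.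

What of the reaction energy? The geometry's own level gives a reaction energy of 33.3 kcal/mol in electronic energy between the minima at the two ends of the path at B3LYP-D3(BJ)/def2-SVP in the gas phase. Next the calculation gives a reaction energy of 32.4 kcal/mol in electronic energy between the minima at the two ends of the path at B3LYP/def2-SVP//B3LYP-D3(BJ)/def2-SVP in the gas phase. Then comes a reaction energy of 29.6 kcal/mol in electronic energy between the minima at the two ends of the path at M06-2X/def2-TZVP//B3LYP-D3(BJ)/def2-SVP in the gas phase. The remaining level gives a reaction energy of 30.9 kcal/mol in electronic energy between the minima at the two ends of the path at ωB97M-V/def2-TZVP//B3LYP-D3(BJ)/def2-SVP in the gas phase.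

Now take the shifts of the barrier against the geometry's own level, in the same order. By the calculation, in electronic energy in the gas phase, the change from B3LYP-D3(BJ)/def2-SVP to B3LYP/def2-SVP//B3LYP-D3(BJ)/def2-SVP moves the barrier, counted from the minimum at the reactant end of the path, by 0.5 kcal/mol, which counts as about the same. Go on to the next level, and in electronic energy in the gas phase, the change from B3LYP-D3(BJ)/def2-SVP to M06-2X/def2-TZVP//B3LYP-D3(BJ)/def2-SVP raises the barrier, counted from the minimum at the reactant end of the path, by 4.4 kcal/mol. And for the remaining one, in electronic energy in the gas phase, the change from B3LYP-D3(BJ)/def2-SVP to ωB97M-V/def2-TZVP//B3LYP-D3(BJ)/def2-SVP raises the barrier, counted from the minimum at the reactant end of the path, by 2.6 kcal/mol.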